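For the reaction `C1CO[B:6]([CH2:8][CH:2]=[CH2:9])O1.FC[CH:1]=[O:5]>>FC[C@H:1]([CH2:9][CH:2]=[CH2:8])[O:5][B:6]1OCCO1`, how far along its path does the saddle point lie, and where does that stand among steps of its class?

C9-C1 and B6-O5 have to be made, and C8-B6 has to be broken: two bonds form and one breaks. The step drawn here, read from left to right, is an allylboration of an aldehyde.

Let us take the two partners in turn, reading each as drawn. The boron partner `[CH2:9]=[CH:2][CH2:8][B:6]1OCCO1` holds B6 in a ring of five atoms: B6, two oxygens and two methylene carbons. Each of those ring oxygens is bonded to B6, and the third group on B6 is the allyl chain. That chain starts at the methylene carbon C8, which is bonded to B6. It runs on to C2, which carries one hydrogen, and ends at C9, which carries two hydrogens and no other group. The double bond of the chain is C9-C2.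

The aldehyde `[O:5]=[CH:1]CF` has its carbonyl group in O5-C1. C1 carries one hydrogen and a fluoromethyl group, and the fluorine stands on the carbon next to C1. Neither partner carries a formal charge.

Now follow the atoms through the step. C9 bonds to C1, and O5 bonds to B6 in the same step. C8 is lost from B6. O5-C1 drops to a single bond, and so does C9-C2. C2-C8 rises to a double bond, and C8 becomes the methylene end of the new alkene. The allyl chain has therefore changed its point of attachment: boron held it at C8, and C1 now holds it at C9.

What does the product look like? In `[CH2:8]=[CH:2][CH2:9][C@@H:1](CF)[O:5][B:6]1OCCO1`, C1 carries four different groups: its hydrogen, the fluoromethyl group, O5 and the chain through C9. C1 is a stereocentre as drawn. O5 links C1 to B6, and B6 stays in its ring of five atoms, now bonded to three oxygens.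

Count the atoms that take part: C9, C1, O5, B6, C8 and C2. At the saddle point these reacting atoms form a ring of six atoms, with the shape of a boat.

A bond's progress is the share made of its change in Wiberg bond order from end to end of the path; the energies, electronic, in the gas phase, at B3LYP-D3(BJ)/def2-SVP, count from the complex of the two partners.

The barrier comes to 13.7 kcal/mol, the reaction energy to -36.1 kcal/mol.

The saddle point in numbers: C9-C1 2.26 Å (bond order 0.31), B6-O5 1.54 Å (bond order 0.69) and C8-B6 1.74 Å (bond order 0.68).

On the mean the three forming and breaking bonds have come 40% of their way at the saddle point; the 67 steps of its class computed alike show a median of 38%, eight of ten between 29% and 45%: this step lies inside that span.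

Halved at the median of their reaction energies, -36.4 kcal/mol, these steps show a median of 34% at the saddle points of the more downhill half and of 43% in the other half: in this class the bonds have come less far at the saddle points of the more downhill steps; this step is of the less downhill half.

Three classes computed alike, in the order of their median reaction energies, each with that median and with the median of how far the bonds have come at its saddle points: this step's class, 67 steps: -36.4 kcal/mol, 38%; a 1,3-dipolar cycloaddition of an azimine to an alkene, 45 steps: -26.9 kcal/mol, 39%; a Nazarov cyclisation, 34 steps: -2.8 kcal/mol, 45%.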